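The bonds that change in `CC(=O)[N-:7]/[N+:6](C)=[N:3]/C.C[CH:2]=[CH2:1]>>CC(=O)[N:7]1[N:6](C)[N:3](C)[C@H:2](C)[CH2:1]1` are N3-C2 and N7-C1, which form, and N3-N6 and C2-C1, each of which drops to a single bond. No bond breaks outright, and every atom of both reactants ends up in the product. One reactant, `C/[N:3]=[N+:6](\C)[N-:7]C(C)=O`, is a neutral chain of three nitrogen atoms with two formal charges. N7 carries the acetyl group and the formal negative charge, N6 in the middle carries a methyl group and the formal positive charge, and N3 carries the other methyl group. N6 is joined to N7 by a single bond and to N3 by a double bond. The other reactant, `[CH2:1]=[CH:2]C`, is propene: C2 bears the methyl group and C1 is the methylene end of the double bond. N3 and N7, the two ends of the nitrogen chain, bond to the two ends of that double bond. The product, `CC(=O)[N:7]1[CH2:1][C@@H:2](C)[N:3](C)[N:6]1C`, is a saturated five-membered ring, read round as N7, N6, N3, C2 and C1. The methyl-bearing carbon C2 ends up on N3, and the methylene carbon C1 on N7, the nitrogen with the acetyl group. Each of the three nitrogen atoms then has three single bonds and no formal charge, and C2 becomes a stereocentre. The acetyl group comes through the step unchanged as drawn. The four bond changes belong to the same step, which passes through one saddle point of exo shape.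

No structure was relaxed in a solvent: each number there rests on single points at the gas-phase geometries and is set against the gas phase; energies are electronic, at B3LYP-D3(BJ)/def2-SVP, the barrier counted from the complex of the two partners; 0.5 kcal/mol or less counts as about the same. The calculation assigns this step a barrier of 13.5 kcal/mol in the gas phase. Acetonitrile raises the barrier by 1.4 kcal/mol in the conductor-like model and raises it by 1.5 kcal/mol in SMD. Toluene raises the barrier by 0.8 kcal/mol in the conductor-like model and raises it by 0.6 kcal/mol in SMD. Acetonitrile leaves the barrier 0.6 kcal/mol above where toluene leaves it, both in the conductor-like model. Charges are IAO charges. The labelled atoms are N7, N6 and N3 of the nitrogen chain and C2 and C1 of the propene double bond, and the bonds changing at them are N3-C2 and N7-C1, which form, and N3-N6 and C2-C1, each of which drops to a single bond. Signs aside, the labelled atoms bear 0.27 e less charge at the transition state than at the reactant end of the path. Of every 100 steps computed alike whose labelled atoms bear over 0.10 e less charge, signs aside, at the transition state, acetonitrile in the conductor-like model lowers the barrier in 31, leaves it about the same in 35 and raises it in 34: this step is one of the 34 with the higher barrier; in SMD acetonitrile raises this step's barrier.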